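Notes to self on a matched pair. Start from the drawings. The hydrogen member is `C[c:2]1[cH:4][n:6]o[c:5]1N`, the hydroxy member is `C[c:2]1[c:4](O)[n:6]o[c:5]1N`. Each is a five-membered ring holding a nitrogen and an oxygen side by side, with an amino group on C5 and a methyl group on C2. With labels the reaction of the hydrogen member reads `C[c:2]1[cH:4][n:6]o[c:5]1N>>C[C:2]1=[CH:4][N:6]2O[C:5]21N`. The new bond is C5-N6, which forms across the ring. That closes a three-membered ring of C5, N6 and the oxygen, fused to a four-membered ring that contains C2 and C4.

What is changed is the group on C4: a hydrogen atom in one member, a hydroxy group in the other. C4 itself takes no part in the new bond. It is the direct neighbour of N6, one end of that bond, and it is also joined to C2. Amino and methyl groups are the same in both members.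

What would one expect from the structures alone? The forecaster reasoned that the hydroxy group would feed its lone pair into the ring of the starting material. It reasoned that this help would be weaker once C4 became an alkene carbon of the four-membered ring. The forecaster thought that the lone pair on N6 reaching for C5 would get no push from that donation. It therefore expected the hydroxy group to stabilise the starting material above all, and it expected the hydrogen member to have the lower barrier.

A convention before any energy: unless something else is named, an energy here is an electronic energy at ωB97M-V/def2-TZVP on geometries from B3LYP-D3(BJ)/def2-SVP in the gas phase, and a barrier is counted from the minimum at the reactant end of the path. On which member comes out below, the blind forecast that the hydrogen member would have the lower barrier does not hold: the barrier in electronic energy above the minimum at the reactant end of the path at ωB97M-V/def2-TZVP//B3LYP-D3(BJ)/def2-SVP in the gas phase for the hydrogen member, 77.8 kcal/mol, is higher than that for the hydroxy member, 72.8 kcal/mol. As for the size of the separation, the blind forecast of 2.0 kcal/mol for the gap by which the hydrogen member would lie below the other, both barriers taken in electronic energy above the minimum at the reactant end of the path at ωB97M-V/def2-TZVP//B3LYP-D3(BJ)/def2-SVP in the gas phase, came out 7.0 kcal/mol too large. Stated from one member to the other, the barrier in electronic energy above the minimum at the reactant end of the path at ωB97M-V/def2-TZVP//B3LYP-D3(BJ)/def2-SVP in the gas phase of the hydroxy member lies 5.0 kcal/mol below that of the hydrogen member.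

Next, where the step ends. By the calculation, the reaction energy in electronic energy between the minima at the two ends of the path at ωB97M-V/def2-TZVP//B3LYP-D3(BJ)/def2-SVP in the gas phase for the hydrogen member, 65.2 kcal/mol, and that for the hydroxy member, 64.7 kcal/mol, are about the same. On the position of the saddle point along the path, the transition state is central in both members.

Then the two atoms that join. For the wording, the charges are IAO charges and the bond orders are of Wiberg's kind, in the IAO basis, at B3LYP-D3(BJ)/def2-SVP. At the carbon end, the charge on C5 at the transition state of the hydrogen member, 0.46 e, and that at the transition state of the hydroxy member, 0.47 e, are about the same. At the nitrogen end, next to the varied group, the charge on N6 at the transition state of the hydrogen member, -0.31 e, is more positive than that at the transition state of the hydroxy member, -0.35 e.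

Which charge on N6 goes with which barrier in this pair? In this pair the lower barrier in electronic energy above the minimum at the reactant end of the path at ωB97M-V/def2-TZVP//B3LYP-D3(BJ)/def2-SVP in the gas phase goes with the more negative charge on N6 at the transition state.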